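Here is our step on the board: `C[c:5]1[n:9][n:3][cH:8][n:2][n:10]1.CN(C)[CH:11]=[CH2:6]>>CN(C)[C@@H:11]1[C@H:8]2[N:3]=[N:9][C@:5](C)([N:10]=[N:2]2)[CH2:6]1`. Which bonds have to be made and broken? Two bonds form, C5-C6 and C8-C11, and nothing breaks outright; every other change is a change of bond order. Where do the two new bonds go? Look at the ring of `C[c:5]1[n:9][n:3][cH:8][n:2][n:10]1`: it is six-membered, with four nitrogens and two carbons. C5 carries the methyl group and C8 carries a hydrogen. You walk from one to the other across two nitrogens on either side, through N9 and N3 on one path and through N10 and N2 on the other. So C5 and C8 stand opposite each other in the ring.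

Now take `[CH2:6]=[CH:11]N(C)C`. Its double bond joins C11, which bears the dimethylamino group, to C6, the methylene end. Which end goes to which ring carbon? Read the product: C6 is bonded to the methyl-bearing C5, and C11 is bonded to C8. So in `CN(C)[C@H:11]1[CH2:6][C@:5]2(C)[N:9]=[N:3][C@H:8]1[N:2]=[N:10]2` the dimethylamino group stands on the carbon next to C8.

What happens to the remaining bonds? C6-C11 drops to a single bond. Each of C5-N9, C5-N10, N3-C8 and N2-C8 drops to a single bond. Each of N9-N3 and N10-N2 rises to a double bond. What do you get? A bicyclic product, with C5 and C8 as bridgeheads and three bridges of two atoms each between them. All four nitrogens stay in the product, and C5 and C8 each have four neighbours, all held by single bonds.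

How high is the barrier to that change?

Each number in a solvent rests on single points at the gas-phase geometries, in electronic energy at B3LYP-D3(BJ)/def2-SVP, and is set against the gas phase; the barrier is counted from the complex of the two partners; up to 0.5 kcal/mol counts as about the same. The calculation gives the step a barrier of 12.9 kcal/mol in the gas phase. In acetonitrile the conductor-like model lowers the barrier by 5.6 kcal/mol and SMD lowers it by 5.0 kcal/mol. In toluene the conductor-like model lowers the barrier by 2.8 kcal/mol and SMD lowers it by 1.4 kcal/mol. In the conductor-like model the barrier comes out 2.8 kcal/mol lower in acetonitrile than in toluene. Charges are IAO charges. The labelled atoms are the ring atoms C5, N9, N3, C8, N2 and N10 and the two alkene carbons C6 and C11; at them C5-C6 and C8-C11 form, C6-C11 drops to a single bond, each of C5-N9, C5-N10, N3-C8 and N2-C8 drops to a single bond, and each of N9-N3 and N10-N2 rises to a double bond. The labelled atoms bear about as much charge, whatever its sign, at the transition state as at the reactant end of the path. Of every 100 steps computed alike whose labelled atoms bear about as much charge, signs aside, at the transition state, acetonitrile in the conductor-like model lowers the barrier in 54, leaves it about the same in 33 and raises it in 13: this step is one of the 54 with the lower barrier; in SMD acetonitrile lowers this step's barrier.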